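Which bonds are made and broken in the step `C/[N:1]=[C:9](\C)[O:5][C:7](=O)c1cccc(C#N)c1>>C[N:1]([C:9](C)=[O:5])[C:7](=O)c1cccc(C#N)c1`, and what margin belongs on a further step of its class?

N1-C7 forms and O5-C7 breaks. As drawn, from left to right, this step is a Mumm rearrangement.

The molecule on the left has no formal charge, and its reacting part is an open chain. N1 has two neighbours: a methyl group and C9, to which it is double-bonded. C9 carries a second methyl group and is single-bonded to O5. O5 also has two neighbours, C9 and C7, and links the two halves of the molecule. C7 is a carbonyl carbon: besides O5 it bears a doubly bonded oxygen of its own and a benzene ring. That ring has a cyano group meta to the ring carbon bonded to C7.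

The molecule on the right is an imide and an isomer of the one on the left, also with no formal charge. N1 now has three neighbours, all of them carbons: its methyl group, C9 and C7. C7 passes from O5 to N1, two atoms that are both bonded to C9 on each side of the arrow. C9-O5 rises to a double bond, and C9-N1 drops to a single bond. O5 ends as a carbonyl oxygen with C9 as its one neighbour, and C9 is the carbonyl carbon of an acetyl group on N1. C7 is the carbonyl carbon of a cyanobenzoyl group on the same nitrogen, and both carbonyl groups of the product are attached to N1.

Both levels are run on one set of geometries, from B3LYP-D3(BJ)/def2-SVP; the energies are electronic, in the gas phase; a reaction energy is the difference between the reactant and the product, each at its lowest located minimum. This step's reaction energy reads -15.6 kcal/mol at B3LYP-D3(BJ)/def2-SVP and -13.9 kcal/mol at ωB97M-V/def2-TZVP; the shift is +1.7 kcal/mol. Among the 147 steps counted for this class, the median shift is +2.3 kcal/mol, with eight of ten between +1.5 kcal/mol and +3.1 kcal/mol; this step, one of those counted, lies inside that span. Given a further step of the class, its reaction energy at B3LYP-D3(BJ)/def2-SVP plus 2.3 kcal/mol stands for the one at ωB97M-V/def2-TZVP, with a margin of 0.8 kcal/mol (how far the span above reaches from its median); the margin tells how well the one level can stand in for the other in this class, not how accurate either is. On this step: -15.6 kcal/mol plus 2.3 kcal/mol gives -13.3 kcal/mol; the calculation at ωB97M-V/def2-TZVP has -13.9 kcal/mol; the difference, 0.6 kcal/mol, is inside the margin.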